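The forecaster thought, on seeing the two structures, of a six-membered ring closing in one go: a four-carbon unit with two double bonds meeting a carbonyl group. Let us draw that on the board before we go on. We have `[CH2:4]=[CH:8][C:7](=[CH2:5])C` and `[O:1]=[CH:9]c1cccs1`, and partner A is `[CH2:4]=[CH:8][C:7](=[CH2:5])C`, which bears C4, C5, C7 and C8, and partner B is `[O:1]=[CH:9]c1cccs1`, which bears O1 and C9. Reading the drawn structures, C5-C9 forms and C4-O1 forms, and the product `C[C:7]1=[CH:8][CH2:4][O:1][C@H:9](c2cccs2)[CH2:5]1` carries the thiophene ring on C9 and the methyl group on C7. Inside the old four-carbon unit, C7-C8 rises to a double bond. C5-C7 drops to a single bond, and so does C8-C4. C9-O1 drops to a single bond as well. The path we look at is the endo one, with the reacting atoms in a ring of six at the saddle point.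

Now the reasoning from the structures alone. The forecaster judged a carbonyl group to be a poor partner for a plain diene when nothing assists it, so a costly climb was expected. The forecaster reasoned that the thiophene ring could steady positive charge building up on C9. The carbon-carbon contact should then be the tighter of the two at the saddle point, while the carbon-oxygen contact was expected to trail and to be the longer one. The forecaster argued that bonds to oxygen are by nature the shorter kind, yet it thought that the trailing would outweigh this. The forecaster assumed that the heat released would be limited and that the carbonyl partner would be weak, and it concluded that the saddle point should lie near the middle of the path.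

We turn to the optimised saddle point, beginning with geometry. It carries a single imaginary frequency of 529i cm-1, and C5-C9 makes up 56% of the stretching of the two forming bonds in the imaginary mode. The carbon-carbon contact is what we ask about next: the structure shows C5-C9 at 2.09 Å at the transition state. On that distance, the forecast of 2.10 Å for C5-C9 was 0.01 Å too long, which counts as a hit. For scale, the finished ring has C5-C9 at 1.53 Å at the product end of the path. Then the contact to oxygen, where we find C4-O1 at 1.97 Å at the transition state. The forecast of 2.40 Å for C4-O1 was 0.43 Å too long. In the finished ring this bond appears as C4-O1 at 1.42 Å at the product end of the path.

How far have the bonds come? A word on terms: by bond order is meant the Wiberg bond order in the IAO basis, by charge the IAO charge, at B3LYP-D3(BJ)/def2-SVP. With that settled, C5-C9 has made 45% of its change in bond order at the transition state, and C4-O1 has made 41% of its change in bond order. Side by side, the bond order of C5-C9 at the transition state, 0.45, and that of C4-O1, 0.40, are about the same. The calculation also assigns a synchronicity of 0.95 at the transition state, and along the path C5-C9 and C4-O1 change together. Averaging over both, the two forming bonds have made 43% of their change in bond order on average at the transition state. Regarding where the saddle point lies, the blind forecast that the transition state would be central holds: the saddle point is central.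

What about electron flow between the two molecules? We see that partner A has given up 0.22 e of charge at the transition state. On the orbital side, the gap from the HOMO of partner B to the LUMO of partner A at B3LYP-D3(BJ)/def2-SVP, 6.3 eV, is larger than the gap from the HOMO of partner A to the LUMO of partner B at B3LYP-D3(BJ)/def2-SVP, 4.3 eV.

Only now do we need energies, and we fix the convention: unless something else is named, an energy here is an enthalpy at ωB97M-V/def2-TZVP on geometries from B3LYP-D3(BJ)/def2-SVP in the gas phase, and a barrier is counted from the separated molecules. Splitting the climb into its parts, the electronic distortion energy of partner B at B3LYP-D3(BJ)/def2-SVP in the gas phase, 13.3 kcal/mol, is smaller than that of partner A, 29.3 kcal/mol. Against this cost stands an electronic interaction energy of -23.1 kcal/mol between the two distorted partners at the transition state at B3LYP-D3(BJ)/def2-SVP in the gas phase. On the geometry's own level we get a barrier of 19.6 kcal/mol in electronic energy above the separated molecules at B3LYP-D3(BJ)/def2-SVP in the gas phase. The ring closure as a whole comes with a -19.4 kcal/mol reaction energy in enthalpy between the separate, relaxed molecules of the two sides at ωB97M-V/def2-TZVP//B3LYP-D3(BJ)/def2-SVP in the gas phase. The figure we care about for the climb is a barrier of 25.8 kcal/mol in enthalpy above the separated molecules at ωB97M-V/def2-TZVP//B3LYP-D3(BJ)/def2-SVP in the gas phase. Here the blind forecast of 27.0 kcal/mol for the barrier in enthalpy above the separated molecules at ωB97M-V/def2-TZVP//B3LYP-D3(BJ)/def2-SVP in the gas phase was 1.2 kcal/mol too high, which counts as a hit.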